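Same on both sides of this step: the benzyl group with its nitrile, the piperidine ring, the pyridine ring and both amide links, all just along for the ride. Here is the whole molecule: `N#Cc1ccc(CN2CCC(NC(=O)c3ccc(C(=O)[N:2]4[CH2:8][C:7]([CH3:3])([CH3:6])[N:5]([CH2:4]c5ccc(F)cc5)[CH2:1][CH2:9]4)cn3)CC2)cc1`. Reading from the far end of the chain, the moving part is the ring C7-C8-N2-C9-C1-N5. N2 carries the carbonyl, C7 carries the methyl groups C3 and C6, and N5 carries the fluorobenzyl group through C4. No bond forms or breaks: this is a piperazine ring leaving its chair. Pin down the starting shape first. The chair is the one in which C6 on C7 is equatorial, C3 on C7 is axial and C4 on N5 is equatorial. One tool did all the work behind the numbers further down. The neural network potential OrbMol v2 yielded both geometries and energies.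

The forecaster, seeing only the drawing and the motion, started from the two different nitrogens: N2 is an amide nitrogen, held almost flat as its lone pair is shared with the carbonyl, so the torsions about C8-N2 and N2-C9 looked easier to move than in a saturated ring. N5 looked like a pyramidal amine whose benzyl carbon C4 began equatorial. C7 seemed the crowded centre, with the axial methyl C3 meeting the axial hydrogen on C1 across the ring, a moderate clash as flat N2 has no axial substituent, and both methyls sat gauche to the benzyl group, straining the chair further. The forecaster reasoned that leaving the chair cost torsional strain, as in any saturated ring, but that C3 could swing away from C1 and the benzyl could rotate clear of the methyl pair in the twisted form. The flat amide was also thought to cheapen the eclipsing passage, since the half-chair-like top could place its flattened section around N2, which put the barrier somewhat below that of a plain saturated ring. The twist-boat was placed above the chair by less than the usual gap, as the substituents already destabilised the chair, and the distant pyridine and piperidine parts were given little say.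

Now the calculation. The potential stands in for ωB97M-V/def2-TZVPD. A chair stands at the start and a boat-like form at the end. How much does the climb out of the chair cost? Gas-phase electronic energy is meant, counted from the first minimum. The path runs through a saddle point 11.8 kcal/mol above the start. The path was followed from one initial conformer. For the barrier the forecast stood at 9.5 kcal/mol, 2.3 kcal/mol too low. On to the end of the path. The end lies 4.9 kcal/mol above the start. For end minus start the forecast was 4.0 kcal/mol, 0.9 kcal/mol too low. The boat-like form sits behind a barrier of 6.9 kcal/mol for the way back. For shape, follow two readings along the path, the ring first and then N5. At the top of the barrier the total pucker of the ring comes to 0.54 Å; it is 0.56 Å in the chair and 0.73 Å in the boat-like form. The total of the bond angles around N5 is about 335° in the chair, 344° at the top of the barrier and about 345° in the boat-like form. Two limits to write down. Whether this chair is the lower of the two was not computed. This is the first leg of a ring inversion; the way on to the other chair was not computed.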